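Which bonds change, and between which atoms, in the step `NC(N)(C[CH2:9]O)[C:5](O)=[O:4]>>NC1(N)C[CH:9](O)[C:5]1(O)[OH:4]`? The bonds change in a ring of four atoms at the saddle point: C9, H9, O4 and C5, in that order round the ring. A class here gathers steps in which the same bonds change; in this step a carbon-carbon bond forms, a hydrogen-oxygen bond forms, a carbon-hydrogen bond breaks and a carbon-oxygen double bond becomes a single bond; its fellow members are steps that start from one molecule, from two public data sets, recomputed here. The sorting looks at the changing bonds and at which of them share an atom, at nothing beyond in the molecule; the members hold up to 10 non-hydrogen atoms. The reactant is a single open-chain molecule. Its central carbon is unlabelled and bears two amino groups, the carboxyl carbon C5 and a methylene group. That methylene group is bonded to C9, the terminal carbon of the chain, and C9 bears a hydroxyl group and two hydrogens, one of them H9. C5 bears a hydroxyl group and the doubly bonded oxygen O4, and it has no hydrogen. Two atoms stand between C5 and C9 in the chain: the central carbon and the methylene carbon. Four bonds change in this one step. C9-H9 breaks, and O4-H9 forms. C9-C5 forms as a new carbon-carbon bond, and C5-O4 drops to a single bond. The product holds a new ring of four carbon atoms, made up of the central carbon, the methylene carbon, C9 and C5. In this ring C5 bears two hydroxyl groups, one of which is O4 with the former H9 on it, and C9 bears its hydroxyl group and one hydrogen. In this class one molecule passes through the saddle point; level, geometries and harmonic frequencies: B3LYP-D3(BJ)/def2-SVP; an ideal gas, 298.15 K, 1 atm; barriers count from the minimum at the reactant end of the path. Three terms lead from the electronic barrier to the free energy of activation: zero-point energy, thermal enthalpy, and minus the temperature times the entropy, each as a change. For this step the calculation gives 90.8 kcal/mol in electronic energy and 86.8 kcal/mol in free energy: its correction is -4.0 kcal/mol. 96 steps of the class are counted: their median correction is -2.3 kcal/mol, and four of five run from -3.3 kcal/mol to -1.1 kcal/mol; this step's correction lies under that range. With only the electronic barrier of a further step in hand: take off 2.3 kcal/mol, keep 1.2 kcal/mol as margin; at least four of five counted steps lay inside. Applied here the rule yields 88.5 kcal/mol, the calculation 86.8 kcal/mol; that leaves 1.7 kcal/mol, which is outside the margin.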